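The forecaster's first thought on seeing the structures was that one molecule should be rich in electrons and the other poor in them. Before that thought can be weighed, what exactly is on the page? The step as drawn is `c1ccc([N+:5](=[CH2:3])[O-:4])cc1.O=C1NC(=O)[CH:9]=[CH:8]1>>O=C1NC(=O)[C@@H:9]2[O:4][N:5](c3ccccc3)[CH2:3][C@H:8]12`. As drawn, from left to right, this step is a 1,3-dipolar cycloaddition of a nitrone to an alkene. Partner A is `[CH2:3]=[N+:5]([O-:4])c1ccccc1`, which bears C3, O4 and N5, and partner B is `O=C1[CH:8]=[CH:9]C(=O)N1`, which bears C8 and C9.

Two bonds form, C3-C8 and O4-C9. C3-N5 drops to a single bond, and C8-C9 drops to a single bond. The product `O=C1NC(=O)[C@@H:9]2[O:4][N:5](c3ccccc3)[CH2:3][C@H:8]12` holds a new ring of five atoms, made up of C3, N5, O4, C9 and C8. The phenyl group stays on N5 throughout. The path in question is the exo one.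

Three things have to be known: how high the climb is, how long the two forming bonds are at the saddle point, and how far along the path that saddle point lies. What could be said from the drawings alone?

The forecaster reasoned that the two carbonyl groups should pull density away from C8 and C9. It reasoned that the phenyl group on N5 would temper the nitrone only modestly. The forecaster expected an easier climb than for an unactivated alkene. It thought the climb from the complex should be paid for in lost translational and rotational freedom (mistakenly, as most of that freedom is already lost when the complex forms) and in the distortion of both partners. The forecaster mistook C3 for the more nucleophilic end of the dipole, which in a nitrone is the oxygen. On that mistaken premise, C3-C8 should be the shorter of the two forming bonds at the transition state. The forecaster reasoned that both bonds would still be long there and that both partners would be only partly distorted. It concluded that the transition state would be early. From this the forecaster guessed a figure for the barrier and one for each forming bond.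

Now to the calculation, and to the height of the climb. Before any energy can mean anything, its terms have to be fixed: here the level is ωB97M-V/def2-TZVP//B3LYP-D3(BJ)/def2-SVP in the gas phase, energies are told in free energy (harmonic, 1 M) and a barrier is measured from the complex of the two partners, save where something else is named. How much does the answer hang on the method? Level after level on the same structures (the saddle point and the minima on both sides, from B3LYP-D3(BJ)/def2-SVP), the barrier in free energy (harmonic, 1 M) above the complex of the two partners in the gas phase reads 8.8 kcal/mol at B3LYP-D3(BJ)/def2-SVP, 8.4 kcal/mol at B3LYP-D3(BJ)/6-31G(d), 11.5 kcal/mol at M06-2X/6-311+G(d,p), 12.5 kcal/mol at M06-2X/def2-TZVP and 11.8 kcal/mol at ωB97M-V/def2-TZVP. The blind forecast of 17.0 kcal/mol for the barrier in free energy (harmonic, 1 M) above the complex of the two partners at ωB97M-V/def2-TZVP//B3LYP-D3(BJ)/def2-SVP in the gas phase turned out 5.2 kcal/mol too high.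

Is the structure at the top a true saddle point, and does anything lie between the two ends? The calculation finds a single imaginary frequency of 334i cm-1 there, and the path runs in one stage. What does the step deliver once it is over? The step as a whole comes with a reaction energy of -26.9 kcal/mol in free energy (harmonic, 1 M) between the minima at the two ends of the path at ωB97M-V/def2-TZVP//B3LYP-D3(BJ)/def2-SVP in the gas phase.

What does it take to bring the partners into the shape of the saddle point? Partner A carries an electronic distortion energy of partner A of 10.9 kcal/mol at B3LYP-D3(BJ)/def2-SVP in the gas phase. Partner B carries an electronic distortion energy of partner B of 7.0 kcal/mol at B3LYP-D3(BJ)/def2-SVP in the gas phase. Their contact brings an electronic interaction energy of -20.7 kcal/mol between the two distorted partners at the transition state at B3LYP-D3(BJ)/def2-SVP in the gas phase. Which pair of frontier orbitals stands closest in energy? The gap from the HOMO of partner A to the LUMO of partner B at B3LYP-D3(BJ)/def2-SVP, 3.3 eV, is smaller than the gap from the HOMO of partner B to the LUMO of partner A at B3LYP-D3(BJ)/def2-SVP, 6.1 eV.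

The geometry comes next. How long is the carbon-carbon bond that forms? The optimised structure has C3-C8 at 2.18 Å at the transition state. The forecast of 2.20 Å for C3-C8 turned out 0.02 Å too long, which counts as a hit. And the carbon-oxygen bond? The saddle point places O4-C9 at 2.13 Å. The forecast of 2.30 Å for O4-C9 turned out 0.17 Å too long. What do those lengths have to be read against? The path ends with C3-C8 at 1.55 Å at the product end of the path and O4-C9 at 1.44 Å.

Distance is one measure of progress, and a sceptic wants a second. The bond orders are of Wiberg's kind, in the IAO basis and the charges are IAO charges, at B3LYP-D3(BJ)/def2-SVP. How much charge has moved between the partners by then? Partner A has given up 0.09 e of charge at the transition state, and partner B has taken up 0.09 e of charge at the transition state. And the bonds themselves? The saddle point shows C3-C8 with a bond order of 0.38 at the transition state and O4-C9 with a bond order of 0.32. The bonds already present in the partners stand at C3-N5 with a bond order of 1.35, C8-C9 with a bond order of 1.46 and N5-O4 with a bond order of 1.23. How far is that along the way? C3-C8 has made 38% of its change in bond order, and O4-C9 has made 31% of its change in bond order. The two forming bonds also carry one figure for their balance: the saddle point has a synchronicity of 0.91 at the transition state. The two forming bonds have made 34% of their change in bond order on average at the transition state. On the look of the transition state, the blind forecast that the transition state would be early holds: the saddle point is early.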